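The question: for the step `c1c[c:9](OC)[cH:8][c:2](NC(=O)Nc2ccc(cc2)SCc2nc([nH]n2)-c2ccc(cc2)Cl)c1OC.[CH3:3]>>c1(n[nH]c(-c2ccc(cc2)Cl)n1)CSc1ccc(cc1)NC(N[C:2]1[C@H:8]([CH3:3])[C:9](OC)=CC=C1OC)=O`, what is the barrier, and how long is the forming bond C8-C3 in the transition structure?

The forecaster could see the structures and the bonds that change, but it could see no number of the calculation. As drawn, C8 carries a hydrogen in the reactant and stands between C2, which bears the urea nitrogen, and C9, which bears a methoxy group. C8-C3 forms, and C2-C8 and C9-C8 each drop to a single bond. In the product, C8 is bonded to C2, C9, C3 and a hydrogen, and the unpaired electron is drawn on C2. In kind, the step is an attack of a small carbon radical on a ring carbon of a six-membered aromatic ring.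

The forecaster reasoned that the step gives up the aromatic ring for a new carbon-carbon bond. It expected the unpaired electron of the adduct to spread onto C2, C9 and the carbon para to C8. The lone-pair donors on two of these positions should stabilise the adduct and trim the barrier slightly. It argued that the methyl radical is not electrophilic, so the ring should gain no polar help. Attack between two substituents should add a small cost. The forecaster judged that the methoxy and urea groups could rotate aside. It thought that attraction between the radical and this large molecule should shave a little off the barrier. It concluded that these effects would nearly cancel. The forecaster reasoned that an early transition state should leave the forming bond long.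

Behind energies and structures stands OrbMol v2 (a neural network potential). Energies are gas-phase electronic energy, measured from the separated molecules.

For the whole step, the computation returns a -20.4 kcal/mol reaction energy, between the separate, relaxed molecules of both sides. The addition itself faces a barrier of 6.2 kcal/mol. The blind guess of 8.0 kcal/mol for the barrier proved 1.8 kcal/mol too high. A single starting conformer underlies the barrier.

Next come the ring bonds at C8. The ring bond on the nitrogen side shows a C2-C8 separation of 1.38 Å at the reactant end, C2-C8 measuring 1.40 Å in the transition state and C2-C8 measuring 1.50 Å at the path's product end. The ring bond on the methoxy side shows C9-C8 at 1.40 Å at the path's start, C9-C8 measuring 1.42 Å in the transition structure and C9-C8 measuring 1.50 Å at the product end. The new bond shows C8-C3 at 1.54 Å in the path's last minimum and C8-C3 measuring 2.21 Å in the transition state. The guess of 2.30 Å for C8-C3 was 0.09 Å too long. The potential was fitted to ωB97M-V/def2-TZVPD. The energy of the separated reactants was raised by four tenths of a kcal/mol, a correction fitted to DFT on related steps.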